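The reactant `C/[CH:4]=[N:3]\C[CH:5]=[C:9]=O` holds an imine and a ketene in one chain. The imine carbon C4 bears a methyl group and a hydrogen, and it is doubly bonded to N3. A single methylene group links N3 to C5, the terminal carbon of the ketene, which carries one hydrogen. C5 is doubly bonded to C9, the central ketene carbon, which in turn is doubly bonded to oxygen. In the product `C[C@H:4]1[C:9](=O)[C@H:5]2C[N:3]21` two bonds are new. C4-C9 forms, and C5-N3 forms. C4-N3 drops to a single bond, and C5-C9 drops to a single bond. The carbonyl group at C9 stays. As drawn, the product has a four-membered ring of C4, C9, C5 and N3, fused along one edge to a three-membered ring made of N3, C5 and the methylene carbon.

What would one expect from these structures alone? The forecaster reasoned that the tether forces the imine carbon onto the central ketene carbon and the nitrogen onto the terminal one. It reasoned that both new bonds are therefore electronically mismatched, and that the barrier should be high on this account and on account of the small fused rings. The forecaster thought that the central ketene carbon is the most electrophilic site, so that the carbon-carbon bond should develop first. The bond to nitrogen was expected to come afterwards, since it closes the three-membered ring as well. The forecaster argued that the geometry would have to be product-like before the energy could descend, so the saddle point should be late. Without a minimum in between, the forecaster pictured a path through one saddle point that would run in two stages.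

Two conventions are needed for following the path. For the energies, the level is B3LYP-D3(BJ)/def2-SVP in the gas phase and the energies are given in electronic energy, unless something else is named; a barrier is counted from the minimum at the reactant end of the path. For the bonds, by bond order is meant the Wiberg bond order in the IAO basis, by charge the IAO charge.

The atoms to watch are the four of the ring that closes, and among them the two pairs that are still unbonded in the reactant. On the climb, 25% into the stretch of the path in which the bonds change, the electronic energy at B3LYP-D3(BJ)/def2-SVP in the gas phase stands at 35.3 kcal/mol above the minimum at the reactant end of the path; C4-C9 is 1.99 Å long (bond order 0.28), C5-N3 is 2.15 Å long (0.11).

The next thing to look at is the region at the top of the profile, with the same two distances and bond orders. There, 50% into that stretch the energy stands at 42.4 kcal/mol; C4-C9 is 1.69 Å long (bond order 0.69), C5-N3 is 2.07 Å long (0.42).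

How high is the top of the profile? The path passes over a barrier in electronic energy above the minimum at the reactant end of the path at B3LYP-D3(BJ)/def2-SVP in the gas phase that comes to 42.6 kcal/mol. A single-point energy on the same geometries yields a barrier in electronic energy above the minimum at the reactant end of the path at ωB97M-V/def2-TZVP//B3LYP-D3(BJ)/def2-SVP in the gas phase that comes to 45.3 kcal/mol. As to the height, the blind forecast of 35.0 kcal/mol for the barrier in electronic energy above the minimum at the reactant end of the path at B3LYP-D3(BJ)/def2-SVP in the gas phase was 7.6 kcal/mol too low.

Which of the two new bonds changes first? The blind forecast that C4-C9 would change before C5-N3 along the path holds: along the path C4-C9 changes before C5-N3.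

Where on the path does the saddle point lie? On its position: the forecast that the transition state would be late does not hold: judged by how far the bond changes have come, the transition state is central.

The remaining question is the form of the path as a whole. The forecast that the path would run in two stages does not hold: the path runs in one stage.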